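In `C[CH:3]=[CH2:9].N[CH:1](O)[CH:2](N)O>>N/[C:1](O)=[C:2](\N)O.C[CH2:3][CH3:9]`, you have to make C3-H2 and C9-H1, and you have to break H2-C2 and H1-C1. By its class are meant the steps of two public data sets, computed anew, that share its pattern of bonds formed, broken and changed in order between the same elements.

What are the two molecules you start from? On the left you see propene, with its double bond between C3 and C9: C3 carries the methyl group and one hydrogen, and C9 is the methylene end, with two hydrogens of its own. Beside it stands a saturated two-carbon chain, held by the single bond between C1 and C2. Look at what sits on those two carbons: C1 bears an amino group, a hydroxyl group and the hydrogen H1, and C2 bears an amino group, a hydroxyl group and the hydrogen H2.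

Where does each hydrogen go? H2 leaves C2 and lands on C3, and H1 leaves C1 and lands on C9. The amino and hydroxyl groups stay on their carbons, and the methyl group stays on C3. How many atoms take part? Count them round: C1, C2, H2, C3, C9, H1. At the saddle point these reacting atoms form a ring of six atoms.

Which bonds between carbons change? C3-C9 drops to a single bond, which gives propane. C2-C1 rises to a double bond, and that bond is what is new in the other product: each of its carbons now bears an amino group and a hydroxyl group, and the two amino groups are drawn on the same side.

The geometries come from B3LYP-D3(BJ)/def2-SVP; the barriers, electronic energies in the gas phase, count from the separated molecules. Between B3LYP/def2-SVP and B3LYP-D3(BJ)/def2-SVP this step's barrier moves by -5.9 kcal/mol: from 53.1 kcal/mol to 47.2 kcal/mol. The 71 steps of its class computed alike show -5.7 kcal/mol in the median for that change, eight of ten between -6.9 kcal/mol and -4.7 kcal/mol: this step lies inside that span. What to allow for on a next step of this class computed alike: 1.2 kcal/mol around the barrier at B3LYP/def2-SVP with the class's median added, as in eight of ten or more of these steps. This step's own sum, 47.4 kcal/mol, misses its barrier at B3LYP-D3(BJ)/def2-SVP by 0.2 kcal/mol: within the allowance; with nothing added the two barriers lie 5.9 kcal/mol apart; this step is itself among the 71 steps counted.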